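A first look at the structures: `CC1(C)[C@@H](C=O)[C@H:5]2[CH:3]=[CH:4][C@@H:8]1[C:6](=O)[O:1]2>>O=[C:6]=[O:1].CC1(C)[C@@H](C=O)[CH:5]=[CH:3][CH:4]=[CH:8]1`.

The forecaster reasoned that the bicyclic ring would shed its bridge as carbon dioxide and leave a conjugated diene behind.

As drawn, from left to right, this step is a retro-Diels-Alder loss of carbon dioxide from the bicyclic adduct of a 2-pyrone and an alkene.

Read atom by atom, the six-membered carbon ring holds C5, C3, C4 and C8, along with two further carbons. One of these stands next to C8 and carries two methyl groups. The other stands next to C5 and carries the aldehyde. A double bond joins C3 and C4. C5 holds the ring oxygen O1, C8 holds the carbonyl carbon C6, and O1 and C6 are bonded to each other, so a two-atom bridge spans the ring. Two bonds break: C8-C6 and C5-O1. On the way to the diene, C8-C4 rises to a double bond, C3-C5 rises to a double bond, and C4-C3 drops to a single bond. The bridge leaves with O1-C6 rising to a double bond.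

The forecaster argued that so stable a small molecule and a conjugated diene would give the step its driving force. The forecaster reasoned that a barrier would remain because two single bonds would have to stretch before the new double bonds could pay anything back. It judged that the product diene would gain only limited stability because the carbon with two methyl groups would stay in the ring. It concluded that these points should fix one figure for the barrier in enthalpy.

For the geometry, the forecaster reasoned that the carbon-oxygen bond would be the weaker and more polar of the two breaking bonds, and that C8-C6 would stretch as the carbonyl carbon began to straighten. The forecaster pictured both bonds stretched well beyond bonding distance at the transition state. It concluded that the diene should be still incomplete at that point and that the transition state should sit in the middle of the path.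

How high is the climb, and how much does it depend on the method? The setting, unless another is named: enthalpy, ωB97M-V/def2-TZVP//B3LYP-D3(BJ)/def2-SVP, the gas phase, with a barrier measured from the minimum at the reactant end of the path. With the saddle point and the minima on both sides kept as optimised at B3LYP-D3(BJ)/def2-SVP, the barrier in enthalpy above the minimum at the reactant end of the path in the gas phase comes to 30.4 kcal/mol at B3LYP-D3(BJ)/def2-SVP, 29.6 kcal/mol at B3LYP-D3(BJ)/6-31G(d), 27.9 kcal/mol at B3LYP-D3(BJ)/def2-TZVP, 34.1 kcal/mol at PBE0-D3(BJ)/def2-TZVP and 37.4 kcal/mol at ωB97M-V/def2-TZVP. The blind forecast of 31.0 kcal/mol for the barrier in enthalpy above the minimum at the reactant end of the path at ωB97M-V/def2-TZVP//B3LYP-D3(BJ)/def2-SVP in the gas phase came out 6.4 kcal/mol too low.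

Next comes the balance of the whole step. The calculation puts it at a reaction energy of -6.7 kcal/mol in enthalpy between the minima at the two ends of the path at ωB97M-V/def2-TZVP//B3LYP-D3(BJ)/def2-SVP in the gas phase.

Does the medium change the climb? At B3LYP-D3(BJ)/def2-SVP, in electronic energy, a conductor-like polarizable continuum model of toluene in place of the gas phase lowers the barrier, counted from the reactant at its lowest located minimum, by 1.1 kcal/mol. At B3LYP-D3(BJ)/def2-SVP, in electronic energy, a conductor-like polarizable continuum model of acetonitrile in place of the gas phase lowers the barrier, counted from the reactant at its lowest located minimum, by 2.2 kcal/mol, and at B3LYP-D3(BJ)/def2-SVP, in electronic energy, the SMD (solvation model based on density) continuum model of acetonitrile in place of the gas phase lowers the barrier, counted from the reactant at its lowest located minimum, by 2.1 kcal/mol.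

Now to the saddle point, and to the carbon-carbon bond of the bridge. The path opens with C8-C6 at 1.53 Å at the reactant end of the path and reaches C8-C6 at 1.78 Å at the transition state. The forecast of 2.30 Å for C8-C6 came out 0.52 Å too long.

The carbon-oxygen bond of the bridge comes next, running from C5-O1 at 1.45 Å at the reactant end of the path to C5-O1 at 2.19 Å at the transition state. The forecast of 2.05 Å for C5-O1 came out 0.14 Å too short, which counts as a hit.

What about the bond orders? By bond order is meant the Wiberg bond order in the IAO basis, by charge the IAO charge, at B3LYP-D3(BJ)/def2-SVP. The bond order of C5-O1 at the transition state, 0.27, is smaller than that of C8-C6, 0.60. Around the six-membered ring the optimised structure has C8-C4 with a bond order of 1.27 at the transition state, C3-C5 with a bond order of 1.45 and C4-C3 with a bond order of 1.43. In the departing bridge it has O1-C6 with a bond order of 1.51.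

Measured against the two ends of the path, C8-C6 has made 37% of its change in bond order, and C5-O1 has made 71% of its change in bond order. C5-O1 is further along than C8-C6 at the transition state. Along the path C5-O1 changes before C8-C6, and the path runs in one stage. The pair of breaking bonds comes to a synchronicity of 0.68 at the transition state. On average the two breaking bonds stand at 54% of their change in bond order at the transition state.

On where the saddle point sits along the path: the blind forecast that the transition state would be central holds: this is a central transition state.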